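Start with what sits at the reacting atoms in this reaction: `O=[N+]([O-])c1cccc([N:9]=[N+:7]=[N-:8])c1.C[C:6]#[C:4]Br>>C[c:6]1[n:9](-c2cccc([N+](=O)[O-])c2)[n:7][n:8][c:4]1Br`. The step drawn here, read from left to right, is a 1,3-dipolar cycloaddition of an azide to an alkyne.

Take the azide `[N-:8]=[N+:7]=[N:9]c1cccc([N+](=O)[O-])c1` and read along its chain of three nitrogens. N9 carries a benzene ring, and that ring has a nitro group in the meta position to the azide. N7 stands in the middle of the chain with the formal plus charge. N8 is the terminal nitrogen, with the formal minus charge, and it carries no substituent. Now turn to the alkyne `C[C:6]#[C:4]Br`. Its two carbons, C6 and C4, share a triple bond. What does each of them carry? C6 has a methyl group and C4 has a bromine atom, so the two ends of the triple bond differ, and so do the two ends of the azide. Which end meets which carbon? In the reaction as drawn, N9, the nitrogen with the aryl group, bonds to the methyl carbon C6, and the terminal nitrogen N8 bonds to the bromine carbon C4. Two bonds form, then: N9-C6 and N8-C4. Does any atom or group leave? None does: you find the methyl group, the bromine atom and the aryl group again in the product `C[c:6]1[c:4](Br)[n:8][n:7][n:9]1-c1cccc([N+](=O)[O-])c1`. There, N9, N7, N8, C4 and C6 make up a new five-membered ring. The triple bond C6-C4 and the double bond N7-N8 of the starting molecules now lie in that ring. C6 now bears the methyl group and N9, C4 bears the bromine atom and N8, and N9 keeps its aryl group.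

Barriers from the separated molecules, in electronic energy, in the gas phase, on geometries optimised at B3LYP-D3(BJ)/def2-SVP. This step's barrier is 22.5 kcal/mol at B3LYP/def2-SVP and 15.5 kcal/mol at B3LYP-D3(BJ)/def2-SVP: it moves by -7.0 kcal/mol. Of its class 131 steps are computed alike: for them that move has a median of -6.6 kcal/mol, and eight of ten lie between -8.0 kcal/mol and -5.2 kcal/mol: this step lies inside that span. For a next step of this class computed alike: add the class's median to the barrier at B3LYP/def2-SVP and allow for 1.4 kcal/mol: in eight of ten or more of these steps the sum lay that near the barrier at B3LYP-D3(BJ)/def2-SVP. For this step the sum is 15.9 kcal/mol and the barrier at B3LYP-D3(BJ)/def2-SVP 15.5 kcal/mol: 0.4 kcal/mol apart, within the allowance; without the median added the miss is 7.0 kcal/mol; this step is one of the 131 steps counted.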